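`CC[C@@:7]1(C2OCCO2)[CH2:3][C:1](=O)[O:5]1>>CC[C:7](C1OCCO1)=[CH2:3].O=[C:1]=[O:5]`

`CC[C@@:7]1(c2cc(F)cc(F)c2)[CH2:3][C:1](=O)[O:5]1>>CC[C:7](c1cc(F)cc(F)c1)=[CH2:3].O=[C:1]=[O:5]`

Each of the two reactions drawn here, read from left to right, is a loss of carbon dioxide from a beta-lactone ([2+2] cycloreversion to an alkene).

The single change between the two structures is the group on C7. In the 1,3-dioxolan-2-yl member that group is a saturated ring of five atoms, two oxygens and three carbons, joined through the carbon that stands between the two oxygens and bears one hydrogen. In the 3,5-difluorophenyl member it is a benzene ring with a fluorine atom on each of the two ring carbons separated from the point of attachment by one ring position. Everything else is common to both members. Each reactant is a four-membered lactone. Its ring runs from C7 to the methylene carbon C3, from C3 to the carbonyl carbon C1, from C1 to the ring oxygen O5, and from O5 back to C7. C1 also bears the exocyclic carbonyl oxygen, and C7 carries an ethyl group in addition to the changed group and has no hydrogen. Two bonds break, C3-C1 and C7-O5. C3-C7 rises to a double bond, and O5-C1 rises to a double bond. The changed group sits directly on a reacting atom: C7 is one end of the breaking C7-O5 bond and one end of the new double bond to C3. The products are carbon dioxide, made up of C1, O5 and the carbonyl oxygen, and an alkene with C3 as its methylene end and both the ethyl group and the changed group on C7.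

For either member a barrier is the height above the reactant at its lowest located minimum; the kind of energy and the level stay the same throughout: electronic energy, at B3LYP-D3(BJ)/def2-SVP; the geometries come from the gas phase for both media; two barriers that lie 1.0 kcal/mol or less apart count as too close to call.

In the gas phase the barrier is 35.1 kcal/mol for the 1,3-dioxolan-2-yl member and 34.0 kcal/mol for the 3,5-difluorophenyl member; the 3,5-difluorophenyl member's is the lower by 1.1 kcal/mol.

The 1,3-dioxolan-2-yl member comes to a barrier of 33.9 kcal/mol in a conductor-like polarizable continuum model of toluene, the 3,5-difluorophenyl member to one of 31.1 kcal/mol, a gap of 2.8 kcal/mol with the 3,5-difluorophenyl member as the lower.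

Going from the gas phase to the conductor-like model of toluene, the barrier of the 1,3-dioxolan-2-yl member moves by -1.2 kcal/mol, that of the 3,5-difluorophenyl member by -2.9 kcal/mol; the 3,5-difluorophenyl member's barrier less the 1,3-dioxolan-2-yl member's makes a gap of -1.1 kcal/mol before the change and of -2.8 kcal/mol after, a move of 1.7 kcal/mol.

With 196 pairs of 106 reactions of this class counted, a barrier's move has a median size of 2.2 kcal/mol, a gap's move one of 0.8 kcal/mol, and eight of ten gaps move by no more than 1.6 kcal/mol; the order that is called in the gas phase, in 151 pairs, stands in the conductor-like model of toluene in 145, is turned round in none and is too close to call in 6; the class's count takes in this pair too.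

Where a further pair of the class comes in, the gap in the conductor-like model of toluene is estimated as the gap in the gas phase, plus or minus 1.6 kcal/mol in eight cases of ten; the barriers themselves move at least twice as far: 2.2 kcal/mol in the median against 0.8 kcal/mol; the 1.6 kcal/mol comes from the spread of the gaps' moves and says nothing of the error of the continuum model.

For this pair the gap's move is 1.7 kcal/mol: beyond the 1.6 kcal/mol that covers eight cases of ten; and the order stands: the lower barrier is the 3,5-difluorophenyl member's in the gas phase and in the conductor-like model of toluene.

How often such an estimate holds was counted on some computed cases of the class; for further cases it may hold less often.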